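`O=[C:1]=[CH:5]Cl.COC(=O)[CH:3]=[O:8]`

The new bonds are C5-C3, between two carbons, and C1-O8, between a carbon and an oxygen; in the same step C5-C1 drops to a single bond and C3-O8 drops to a single bond. Nothing leaves: every atom of the two reactants stands in the product.

The two partners are chloroketene, `O=[C:1]=[CH:5]Cl`, and methyl glyoxylate, `COC(=O)[CH:3]=[O:8]`. In the chloroketene, C1 is the central carbon of the chain: it carries a terminal oxygen by one double bond and C5 by the other. C5 bears the chlorine and one hydrogen. In the methyl glyoxylate, C3 is the aldehyde carbon: it bears one hydrogen, the double-bonded O8 and the methyl ester group, whose carbonyl carbon is attached directly to C3.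

The product is `COC(=O)[C@H:3]1[C@@H:5](Cl)[C:1](=O)[O:8]1`. It holds a four-membered ring of three carbons and one oxygen. Going round the ring one meets C3, C5, C1 and O8. C1 is now the ring's carbonyl carbon: it keeps the terminal oxygen of the chloroketene and has O8 as its neighbour in the ring, and these atoms make up a cyclic ester. The chlorine stays on C5, which stands between C1 and C3. The methyl ester group stays on C3, which stands between C5 and O8. The two substituents thus sit on neighbouring ring carbons, and each of these carbons still carries its hydrogen. C3 and C5 are stereocentres in the product, and the structure as drawn fixes one configuration at each. The methyl ester group itself is drawn alike in reactant and product: neither its carbonyl nor its methoxy end takes part in the bonds that change.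

As drawn, this reaction is a [2+2] cycloaddition of a ketene with a carbonyl compound to a beta-lactone; a card of that class is counted over 31 such reactions that we have computed ourselves, each with a path that joins its two ends; all of them pair a monosubstituted ketene with an aliphatic aldehyde, and have 9 to 12 non-hydrogen atoms in all. A barrier counts from the separated molecules; all energies are electronic, at ωB97M-V/def2-TZVP//B3LYP-D3(BJ)/def2-SVP in the gas phase. Eight of ten barriers of the card lie between 11.7 kcal/mol and 23.1 kcal/mol; the median is 17.9 kcal/mol. With each member left out in turn, the median of the others misses its barrier by 3.3 kcal/mol on the mean and comes within two kcal/mol for 48% of them. Made without this reaction, the estimate is 17.9 kcal/mol. Calculated, the barrier is 17.0 kcal/mol. This barrier lies inside the span in which eight of ten of the card's barriers lie. At 0.9 kcal/mol too high, the estimate's miss is smaller than the card's mean error of 3.3 kcal/mol. At the saddle point, for C5-C3 eight of ten of the card's reactions have 2.10 Å to 2.45 Å, the card estimates 2.33 Å, and the calculation gives 2.32 Å; for C1-O8 eight of ten of the card's reactions have 1.68 Å to 2.10 Å, the card estimates 1.81 Å, and the calculation gives 1.87 Å. By how far its bonds have changed, this is an early transition state.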